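`FC(F)(F)[C:7]#[N+:6][O-:5].O=C1CCC[CH:8]=[C:4]1F>>O=C1CCC[C@H:8]2[C:7](C(F)(F)F)=[N:6][O:5][C@@:4]12F`

`C=C[C:7]#[N+:6][O-:5].O=C1CCC[CH:8]=[C:4]1F>>C=C[C:7]1=[N:6][O:5][C@@:4]2(F)C(=O)CCC[C@@H:8]12`

One class holds both reactions shown: taken from left to right as drawn, either one is a 1,3-dipolar cycloaddition of a nitrile oxide to an alkene.

One group separates the two reactions: the trifluoromethyl member carries a trifluoromethyl group on C7 where the vinyl member carries a vinyl group. Each left-hand side holds two molecules. One is the nitrile oxide, a chain of C7, N6 and O5, with C7 triple-bonded to N6, a formal plus charge on N6 and a formal minus charge on O5. The other, identical in both members, is a six-membered ring ketone with a double bond between C8 and C4; C4 bears a fluorine and stands next to the carbonyl carbon, and C8 bears a hydrogen.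

Each right-hand side holds one molecule. It has two new bonds that the left-hand side lacks: C7-C8 and O5-C4. They close a five-membered ring of C7, N6, O5, C4 and C8, fused to the six-membered ring along C8-C4. C8-C4, double on the left, is single on the right. C7-N6, triple on the left, is double on the right, and the formal charges on N6 and O5 are gone. No pair of labelled atoms loses its bond altogether.

The changed group sits directly on C7, an atom whose bonds change, on both sides of each reaction: on the nitrile oxide carbon at the left, on a carbon of the new ring at the right.

One definition serves both members: right-hand side less left-hand side, taken between the separate, relaxed molecules of the two sides; what is compared throughout is the electronic reaction energy in the gas phase; at neither level is a structure relaxed again: reactants and products stand as optimised at B3LYP-D3(BJ)/def2-SVP; two reaction energies within 1.0 kcal/mol of each other are too close to call; otherwise the more negative one is named as the lower.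

At B3LYP/def2-SVP, -40.8 kcal/mol is computed as the reaction energy of the trifluoromethyl member, -35.8 kcal/mol as that of the vinyl member: the trifluoromethyl member is lower in reaction energy by 5.0 kcal/mol.

The trifluoromethyl member has a reaction energy of -47.8 kcal/mol at B3LYP-D3(BJ)/def2-SVP, the vinyl member one of -43.4 kcal/mol; the trifluoromethyl member's reaction energy is the lower of the two, by 4.4 kcal/mol.

The difference, the vinyl member's reaction energy less the trifluoromethyl member's, is what a formal exchange would cost or give: the vinyl member's reaction forwards together with the trifluoromethyl member's backwards.

Putting B3LYP-D3(BJ)/def2-SVP in place of B3LYP/def2-SVP shifts the trifluoromethyl member's reaction energy by -7.0 kcal/mol and the vinyl member's by -7.6 kcal/mol: the difference goes from +5.0 kcal/mol to +4.4 kcal/mol, a change of 0.6 kcal/mol.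

From 961 reactions of this class 865 pairs were formed and counted: one reaction energy shifts by 7.4 kcal/mol and a pair's difference by 0.6 kcal/mol (median sizes); in eight pairs out of ten the difference changes by 1.3 kcal/mol at most; ranking is possible at B3LYP/def2-SVP for 597 pairs: at B3LYP-D3(BJ)/def2-SVP the ranking comes out the same in 528, opposite in 8, too close to call in 61; this pair was itself counted.

If the pair is a new one of this class, take the difference at B3LYP-D3(BJ)/def2-SVP to be its value at B3LYP/def2-SVP: within 1.3 kcal/mol of that value eight times out of ten; the lower member stays the lower in 528 of 597 pairs that can be ranked; one reaction energy alone shifts by 7.4 kcal/mol in the median, at least double the 0.6 kcal/mol of a difference; whether either level is right in itself, these counts do not say.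

The rule, applied to this pair, misses by 0.6 kcal/mol, within the 1.3 kcal/mol allowed; the ranking is the same both times: the trifluoromethyl member lies lower at B3LYP/def2-SVP and at B3LYP-D3(BJ)/def2-SVP.

How often such an estimate holds was counted on some computed cases of the class; for further cases it may hold less often.

With the geometries unchanged, a better level, ωB97M-V/def2-TZVP, gives reaction energies of -56.4 kcal/mol for the trifluoromethyl member and -52.0 kcal/mol for the vinyl member.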